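Student: In `[H]/N=C1\C[CH:1](C)[O:7][CH:8]1[NH:5]C>>[H]/N=C(\C[CH:1](C)[NH:5]C)[CH:8]=[O:7]`, which bonds have to change, and how far has each come at the saddle point?

Tutor: Begin with the drawn reactant, `[H]/N=C1\C[CH:1](C)[O:7][CH:8]1[NH:5]C`. It holds a five-membered ring with one oxygen, O7. On one side O7 is bonded to C1, a ring carbon that bears a methyl group and sits next to the ring methylene. On the other side O7 is bonded to C8, which carries the methylamino nitrogen N5 outside the ring and sits next to the imine carbon. So C8 holds two heteroatoms, O7 and N5.

Now the drawn product, `[H]/N=C(\C[CH:1](C)[NH:5]C)[CH:8]=[O:7]`. The ring is open. N5, with its methyl group, stands on C1, and C8 is an aldehyde carbon next to the imine. Reading the two drawings side by side, C1-N5 forms, C1-O7 breaks and N5-C8 breaks, while C8-O7 rises to a double bond. The four reacting atoms, C1, N5, C8 and O7, make a ring of four at the transition state.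

That leaves open questions. How long are the three forming and breaking contacts at the saddle point? Which of the two breaking bonds has changed further there?

On the distances, the calculation gives C1-N5 at 2.38 Å and C1-O7 at 2.43 Å and N5-C8 at 1.49 Å at the transition state.

Distances alone do not say how much bonding remains, so we turn to bond orders; the charges are IAO charges and the bond orders are of Wiberg's kind, in the IAO basis, at B3LYP-D3(BJ)/def2-SVP on the data set's geometries. For the bonds around C1, the calculation gives a C1-N5 bond order of 0.30 at the transition state and a C1-O7 bond order of 0.29. Between the two breaking bonds, the bond order of N5-C8 at the transition state, 0.90, is larger than that of C1-O7, 0.29. As shares of each bond's change: C1-O7 has made 70% of its change in bond order at the transition state, and N5-C8 has made 14% of its change in bond order. In the calculation, at the transition state, N5-C8 is less advanced than C1-O7, and at the transition state, C1-O7 is further along than C1-N5.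

Where does the oxygen stand in charge, with its link to C1 changed that much? The calculation finds a charge of -0.63 e on O7 at the transition state and a charge of 0.05 e on C1.

Which side does the saddle point look like overall? Here on average the three forming and breaking bonds stand at 38% of their change in bond order, and the transition state is early.

Only now the energies, and a word on conventions comes with them: unless something else is named, an energy here is an electronic energy at B3LYP-D3/TZVP in the gas phase, and a barrier is counted from the reactant as the data set optimised it on its own. Bond orders and charges are ours, at B3LYP-D3(BJ)/def2-SVP on the geometries of the RGD1 data set; the energies are that set's own, at B3LYP-D3/TZVP; the set assigned the saddle point to this reaction with a trained classifier, and it reports no path followed from it at a DFT level. How high is the climb to this four-membered arrangement? The calculation gives a barrier in electronic energy at B3LYP-D3/TZVP in the gas phase (above the reactant as the data set optimised it on its own) that comes to 64.3 kcal/mol. How do the ring and the open aldehyde compare? The calculation gives a reaction energy in electronic energy at B3LYP-D3/TZVP in the gas phase (between the molecules of the two sides, each as the data set optimised it on its own) that comes to 2.4 kcal/mol. For the way back, the calculation gives a 62.0 kcal/mol reverse barrier in electronic energy at B3LYP-D3/TZVP in the gas phase (above the product as the data set optimised it on its own).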